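`C[Si](C)(C)/[CH:11]=[CH:10]/[CH:2]=[CH:9]\[CH:1]=[CH:3]/[CH3:5]>>C[Si](C)(C)[CH2:11]/[CH:10]=[CH:2]\[CH:9]=[CH:1]/[CH:3]=[CH2:5]`

`c1ccc(/[CH:11]=[CH:10]/[CH:2]=[CH:9]\[CH:1]=[CH:3]/[CH3:5])cc1>>c1ccc([CH2:11]/[CH:10]=[CH:2]\[CH:9]=[CH:1]/[CH:3]=[CH2:5])cc1`

As drawn, from left to right, either reaction is a [1,7]-sigmatropic hydrogen shift.

Both reactants share one open chain of seven carbon atoms, running C5, C3, C1, C9, C2, C10, C11. C5 is a methyl carbon at one end of the chain, C11 is the carbon at the other end, and three conjugated double bonds lie between them. In both reactions the H5-C5 bond breaks and the H5-C11 bond forms, and H5 passes from one end of the chain to the other. Along the chain, C3-C1, C9-C2 and C10-C11 drop to single bonds, while C5-C3, C1-C9 and C2-C10 rise to double bonds. The one group that is changed stands on C11, the atom that takes up H5 and gains a bond: the trimethylsilyl member has a silicon atom with three methyl groups bonded to C11, and the phenyl member has a benzene ring bonded there through one ring carbon. Each product is again an open triene, now with C5 as a terminal methylene carbon and C11 as a saturated carbon carrying the former H5, one further hydrogen and the group.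

The numbers compared are barriers at B3LYP-D3(BJ)/def2-SVP in the gas phase; two barriers that lie 1.0 kcal/mol or less apart count as too close to call; both kinds of energy are computed on one set of geometries, optimised at B3LYP-D3(BJ)/def2-SVP, with the harmonic frequencies from there; the two barriers have the same kind of zero: the reactant at its lowest located minimum; 298.15 K and 1 atm, ideal gas, are the conditions of the free energies.

The trimethylsilyl member's barrier stands at 22.7 kcal/mol and the phenyl member's at 25.9 kcal/mol in electronic energy; between the two lies a gap of 3.2 kcal/mol, the trimethylsilyl member being the lower.

The barriers in free energy are 21.8 kcal/mol for the trimethylsilyl member and 25.6 kcal/mol for the phenyl member; the trimethylsilyl member's is the lower by 3.8 kcal/mol.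

Going from electronic energy to free energy, the barrier of the trimethylsilyl member moves by -0.9 kcal/mol, that of the phenyl member by -0.3 kcal/mol; the phenyl member's barrier less the trimethylsilyl member's makes a gap of +3.2 kcal/mol before the change and of +3.8 kcal/mol after, a move of 0.6 kcal/mol.

With 165 pairs of 68 reactions of this class counted, by size, the median move is 0.7 kcal/mol for a barrier and 0.3 kcal/mol for a gap, and eight gaps of ten move by 0.6 kcal/mol or less; the order that is called in electronic energy, in 103 pairs, stands in free energy in 80, is turned round in none and is too close to call in 23; the class's count takes in this pair too.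

When a further pair of the class is taken up, the gap in electronic energy carries over to free energy as it is, within 0.6 kcal/mol in eight cases of ten; the barriers themselves move at least twice as far: 0.7 kcal/mol in the median against 0.3 kcal/mol; what is counted is what the change of the kind of energy does to a pair's gap, not the error of the harmonic treatment.

This pair's gap moves by 0.6 kcal/mol, within the allowance of 0.6 kcal/mol; the pair's order holds: the trimethylsilyl member has the lower barrier in electronic energy and in free energy.

How often such an estimate holds was counted on some computed cases of the class; for further cases it may hold less often.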